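In the alkene `[CH2:7]=[C:1](C)C`, two methyl groups sit on C1, and C7 is the methylene end of the double bond. In `[CH3:3][CH:5]1C[CH:8]1N`, a three-membered ring carries an amino group on C8 and a methyl group, C3, on C5, while a methylene carbon completes the ring. H3 is one of the three hydrogens of that methyl group. The step as drawn is `C[C:1](C)=[CH2:7].N[CH:8]1C[CH:5]1[CH3:3]>>C[C:1](C)([CH3:7])[CH:8](N)C[CH:5]=[CH2:3]`. C7-H3 forms and C1-C8 forms, whereas C3-H3 breaks and C8-C5 breaks. C5-C3 rises to a double bond, and C1-C7 drops to a single bond. The ring of the cyclopropane is lost, and C8 and C5 stay linked through the methylene carbon in `C=CCC(N)C(C)(C)C`. At the transition state the reacting atoms form a ring of six atoms.

From the structures alone one would expect a costly step. The forecaster reasoned that nothing would activate it. It argued that the alkene carried only alkyl groups and that a saturated ring bond would have to be pried open. The forecaster argued that moving H3 to C7 would leave tertiary character at C1 and allyl-like character over C3 and the opening ring. It thought both would be well accommodated. The forecaster argued that bonding C1 to C8 at the outset would leave unstabilised primary character at C7. It expected the hydrogen transfer to run ahead, with C1-C8 closing afterward. That would give a path in two stages through a single transition state. The forecaster judged that the cost would lie in ring opening and hydrogen motion while the new carbon-carbon bond was still long. It concluded that the transition state would be central.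

Now to the calculation: barriers are counted from the complex of the two partners; unless something else is named they are given in electronic energy, in the gas phase, at B3LYP-D3(BJ)/def2-SVP. By bond order is meant the Wiberg bond order in the IAO basis, by charge the IAO charge. The lengths to watch are those of the four bonds that form or break. 25% into the stretch of the path in which the bonds change, the electronic energy at B3LYP-D3(BJ)/def2-SVP in the gas phase stands at 46.8 kcal/mol above the complex of the two partners; C7-H3 is 1.76 Å long (bond order 0.11), C1-C8 is 2.69 Å long (0.07), C3-H3 is 1.12 Å long (0.83), C8-C5 is 2.00 Å long (0.65).

Where does the transition state lie on this stretch? The transition state lies at 39% of the stretch of the path in which the bonds change. How high does it stand? The step faces a 62.1 kcal/mol barrier in electronic energy above the complex of the two partners at B3LYP-D3(BJ)/def2-SVP in the gas phase. Beside it stands a 73.9 kcal/mol barrier in electronic energy above the complex of the two partners at ωB97M-V/def2-TZVP//B3LYP-D3(BJ)/def2-SVP in the gas phase. On the height of the crest, the blind forecast of 40.0 kcal/mol for the barrier in electronic energy above the complex of the two partners at B3LYP-D3(BJ)/def2-SVP in the gas phase was 22.1 kcal/mol too low. The blind forecast that the transition state would be central holds: judged by how far the bond changes have come, the transition state is central.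

The next question is how far each bond has come at the crest. At the transition state, C7-H3, C3-H3 and C8-C5 are about equally far along, and C7-H3 is further along than C1-C8 at the transition state. What do the midpoints of the two carbon-hydrogen changes and of the new carbon-carbon bond look like? C7-H3 is half changed at 38% of the stretch of the path in which the bonds change, and C3-H3 is half changed at 37% of that stretch. For the new carbon-carbon bond, C1-C8 is half changed at 51% of that stretch. The blind forecast that the path would run in two stages does not hold: the path runs in one stage. As to the sequence of the two new bonds, the forecast that C7-H3 would change before C1-C8 along the path has the numbers leaning in its favour: they put C7-H3 ahead, though not by enough on every measure for a firm call.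

Beyond the crest, the same four bonds are the ones to read. 99% into the stretch of the path in which the bonds change, the electronic energy at B3LYP-D3(BJ)/def2-SVP in the gas phase stands at 20.2 kcal/mol above the complex of the two partners; C7-H3 is 1.10 Å long (bond order 0.94), C1-C8 is 2.02 Å long (0.80), C3-H3 is 2.26 Å long (0.02), C8-C5 is 2.38 Å long (0.02). The point at 99% of that stretch is not the path's end: its energy stands 42.1 kcal/mol above the minimum at the product end of the path. The calculation gives a reaction energy of -21.9 kcal/mol in electronic energy between the minima at the two ends of the path at B3LYP-D3(BJ)/def2-SVP in the gas phase.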